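How high is the barrier of this step, and how far does the number differ from one level of theory to the next?

Let us begin with the bonds, as they stand in `CO[c:6]1[cH:8][cH:5]o[cH:7]1.CC(C)OC[CH:2]=[O:1]>>CO[C:6]1=[CH:8][C@H:5]2O[C@@H:7]1[C@@H:2](COC(C)C)[O:1]2`. Two bonds have to form, C7-C2 and C5-O1. C2 is the aldehyde carbon and O1 is its oxygen. C5 and C7 are the two ring carbons joined to the ring oxygen, and C6, next to C7, carries the methoxy group. Nothing in the drawing comes apart outright, yet the drawn bonds change their character: C2-O1 drops to a single bond, C7-C6 drops to a single bond, C8-C5 drops to a single bond, and C6-C8 rises to a double bond.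

As drawn, from left to right, this step is a hetero-Diels-Alder reaction of a diene with a heterodienophile.

Between the two sides lies a saddle point. There the reacting atoms form a ring of six atoms, and the transition state is endo. The saddle point and the minima on both sides were optimised at B3LYP-D3(BJ)/def2-SVP, and every other level we meet is a single point on those geometries. Two questions are open, then. How high is the barrier at the geometry's own level? And what does each other level give for this same saddle point and for the reaction energy?

Here the level is B3LYP-D3(BJ)/def2-SVP in the gas phase, energies are told in electronic energy and a barrier is measured from the separated molecules, save where something else is named. For the step as drawn, the calculation gives a barrier that comes to 13.6 kcal/mol above the separated molecules, in electronic energy at B3LYP-D3(BJ)/def2-SVP in the gas phase. Beside it stands a reaction energy of -2.3 kcal/mol between the separate, relaxed molecules of the two sides, in electronic energy at B3LYP-D3(BJ)/def2-SVP in the gas phase. Keep these two numbers in mind as the reference for what comes next.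

Now take one functional with two basis sets, in turn. The first of the pair yields a barrier that comes to 13.5 kcal/mol above the separated molecules, in electronic energy at M06-2X/6-31G(d)//B3LYP-D3(BJ)/def2-SVP in the gas phase. Its counterpart for the two sides is a reaction energy of -9.5 kcal/mol between the separate, relaxed molecules of the two sides, in electronic energy at M06-2X/6-31G(d)//B3LYP-D3(BJ)/def2-SVP in the gas phase. With B3LYP-D3(BJ)/def2-SVP as the reference, M06-2X/6-31G(d)//B3LYP-D3(BJ)/def2-SVP moves the barrier, counted from the separated molecules, by no more than 0.1 kcal/mol, in electronic energy in the gas phase: the two values count as about the same.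

The second basis set gives a barrier that comes to 16.0 kcal/mol above the separated molecules, in electronic energy at M06-2X/6-311+G(d,p)//B3LYP-D3(BJ)/def2-SVP in the gas phase. For the two sides we now read a reaction energy of -5.6 kcal/mol between the separate, relaxed molecules of the two sides, in electronic energy at M06-2X/6-311+G(d,p)//B3LYP-D3(BJ)/def2-SVP in the gas phase. With B3LYP-D3(BJ)/def2-SVP as the reference, M06-2X/6-311+G(d,p)//B3LYP-D3(BJ)/def2-SVP gives a barrier, counted from the separated molecules, that is 2.4 kcal/mol higher, in electronic energy in the gas phase.

A further functional stands on its own, with one basis set. Here the step shows a barrier that comes to 13.5 kcal/mol above the separated molecules, in electronic energy at PBE0-D3(BJ)/def2-TZVP//B3LYP-D3(BJ)/def2-SVP in the gas phase. Next to it we have a reaction energy of -6.4 kcal/mol between the separate, relaxed molecules of the two sides, in electronic energy at PBE0-D3(BJ)/def2-TZVP//B3LYP-D3(BJ)/def2-SVP in the gas phase. With B3LYP-D3(BJ)/def2-SVP as the reference, PBE0-D3(BJ)/def2-TZVP//B3LYP-D3(BJ)/def2-SVP moves the barrier, counted from the separated molecules, by no more than 0.1 kcal/mol, in electronic energy in the gas phase: the two values count as about the same.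

The last functional again comes with two basis sets, so we go through them one at a time. The first of them gives a barrier that comes to 16.6 kcal/mol above the separated molecules, in electronic energy at ωB97X-D/6-311+G(d,p)//B3LYP-D3(BJ)/def2-SVP in the gas phase. The two sides then stand at a reaction energy of -3.7 kcal/mol between the separate, relaxed molecules of the two sides, in electronic energy at ωB97X-D/6-311+G(d,p)//B3LYP-D3(BJ)/def2-SVP in the gas phase. With B3LYP-D3(BJ)/def2-SVP as the reference, ωB97X-D/6-311+G(d,p)//B3LYP-D3(BJ)/def2-SVP gives a barrier, counted from the separated molecules, that is 3.0 kcal/mol higher, in electronic energy in the gas phase.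

That leaves the final basis set, with a barrier that comes to 18.6 kcal/mol above the separated molecules, in electronic energy at ωB97X-D/def2-TZVP//B3LYP-D3(BJ)/def2-SVP in the gas phase. Its partner number is a reaction energy of -2.2 kcal/mol between the separate, relaxed molecules of the two sides, in electronic energy at ωB97X-D/def2-TZVP//B3LYP-D3(BJ)/def2-SVP in the gas phase. With B3LYP-D3(BJ)/def2-SVP as the reference, ωB97X-D/def2-TZVP//B3LYP-D3(BJ)/def2-SVP gives a barrier, counted from the separated molecules, that is 5.0 kcal/mol higher, in electronic energy in the gas phase.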